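`[OH:5][CH:4]1[CH2:9][CH2:3]1.O=[C:1]=[NH:6]`

The ring of the reacting atoms at the saddle point has eight members: H5, O5, C4, C3, C9, H9, C1, N6, and back to H5. As drawn, the starting pair is `[OH:5][CH:4]1[CH2:9][CH2:3]1`, a three-membered carbon ring with a hydroxyl group on C4, and `[NH:6]=[C:1]=O`. Two hydrogens change partners. H5 leaves O5 for N6: H5-O5 breaks and N6-H5 forms. H9 leaves C9 for C1: H9-C9 breaks and C1-H9 forms. C4-C3 breaks, and the carbon ring opens. C9-C3 rises to a double bond, C4-O5 rises to a double bond, and N6-C1 drops to a single bond. What comes out is `C=CC=O` and `NC=O`.

The saddle point and the minima on both sides were optimised at B3LYP-D3(BJ)/def2-SVP in the gas phase; every other level here is a single point on those geometries. Open for these notes: how high is this saddle point at the geometry's own level? What do B3LYP/def2-SVP and M06-2X/def2-TZVP give on the same geometries? What does the dispersion term do to the barrier?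

Unless something else is named, an energy here is an electronic energy at B3LYP-D3(BJ)/def2-SVP in the gas phase, and a barrier is counted from the separated molecules. For this step the calculation finds a barrier in electronic energy above the separated molecules at B3LYP-D3(BJ)/def2-SVP in the gas phase that comes to 52.4 kcal/mol. Next comes a barrier in electronic energy above the separated molecules at B3LYP/def2-SVP//B3LYP-D3(BJ)/def2-SVP in the gas phase that comes to 56.8 kcal/mol. The third entry in my notes is a barrier in electronic energy above the separated molecules at M06-2X/def2-TZVP//B3LYP-D3(BJ)/def2-SVP in the gas phase that comes to 69.2 kcal/mol.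

Now the whole step, from the starting pair to the two products. The same list of levels opens with a reaction energy in electronic energy between the separate, relaxed molecules of the two sides at B3LYP-D3(BJ)/def2-SVP in the gas phase that comes to -10.8 kcal/mol. Then comes a reaction energy in electronic energy between the separate, relaxed molecules of the two sides at B3LYP/def2-SVP//B3LYP-D3(BJ)/def2-SVP in the gas phase that comes to -10.7 kcal/mol. The list closes with a reaction energy in electronic energy between the separate, relaxed molecules of the two sides at M06-2X/def2-TZVP//B3LYP-D3(BJ)/def2-SVP in the gas phase that comes to -3.3 kcal/mol.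

Back to the saddle point, with the geometry's own level as the reference. At B3LYP-D3(BJ)/def2-SVP, in electronic energy, the D3(BJ) dispersion term lowers the barrier, counted from the separated molecules, by 4.4 kcal/mol. And for the last level on the list, going from B3LYP-D3(BJ)/def2-SVP to M06-2X/def2-TZVP//B3LYP-D3(BJ)/def2-SVP, in electronic energy in the gas phase, raises the barrier, counted from the separated molecules, by 16.8 kcal/mol.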